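I start with the bonds that are made and broken in `c1c[n:4]ccc1C1CCC1.C[C:9](=[O:2])[O:8][OH:7]>>c1c[n+:4]([O-:7])ccc1C1CCC1.C[C:9]([OH:2])=[O:8]`. N4-O7 forms. H7-O2 forms. O7-H7 breaks. O7-O8 breaks. That makes two bonds formed and two broken. The drawing also shows a change at C9. C9-O2 drops to a single bond. O8-C9 rises to a double bond.

The step drawn here, read from left to right, is an oxidation of a pyridine at nitrogen to its N-oxide by a peracid.

I walk through the atoms once more. N4 is the ring nitrogen. A four-membered carbon ring stands on the ring carbon across from N4, and it carries no reacting atom. O7 is the outer oxygen of the peroxide chain, and it holds H7. In the product O7 stands on N4 alone. N4 carries a positive formal charge there, and O7 a negative one. The former H7 now sits on O2, and O8 is the carbonyl oxygen of the acid that remains.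

That settles the structures, so I turn to energies. The saddle point and the minima on both sides were optimised at B3LYP-D3(BJ)/def2-SVP in the gas phase. Every other level is a single point on those geometries. How high is the barrier? How far does that number differ from level to level? What does the dispersion term do to it? What follows is electronic energy at B3LYP-D3(BJ)/def2-SVP in the gas phase wherever nothing else is named, with each barrier counted from the separated molecules.

I take the shifts before any barrier. The dispersion term comes up for me at once, on the geometry's own level. At B3LYP-D3(BJ)/def2-SVP, in electronic energy, the D3(BJ) dispersion term lowers the barrier, counted from the separated molecules, by 2.7 kcal/mol. Now I keep the functional of that level and change the basis set. Going from B3LYP-D3(BJ)/def2-SVP to B3LYP-D3(BJ)/6-31G(d)//B3LYP-D3(BJ)/def2-SVP, in electronic energy in the gas phase, moves the barrier, counted from the separated molecules, by 0.4 kcal/mol, which counts as about the same. Then I change functional and basis set both. Going from B3LYP-D3(BJ)/def2-SVP to ωB97M-V/def2-TZVP//B3LYP-D3(BJ)/def2-SVP, in electronic energy in the gas phase, raises the barrier, counted from the separated molecules, by 10.3 kcal/mol.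

With the shifts written down, I want the barriers themselves, in the same order of levels. With the saddle point and the minima on both sides kept as optimised at B3LYP-D3(BJ)/def2-SVP, the barrier in electronic energy above the separated molecules in the gas phase comes to 11.6 kcal/mol at B3LYP-D3(BJ)/def2-SVP, 14.3 kcal/mol at B3LYP/def2-SVP, 11.2 kcal/mol at B3LYP-D3(BJ)/6-31G(d) and 21.9 kcal/mol at ωB97M-V/def2-TZVP.

One question remains: what lies between the two sides of the reaction? I keep the same order and begin at the geometry's own level, which brings a reaction energy in electronic energy between the separate, relaxed molecules of the two sides at B3LYP-D3(BJ)/def2-SVP in the gas phase that comes to -25.6 kcal/mol. Next comes a reaction energy in electronic energy between the separate, relaxed molecules of the two sides at B3LYP/def2-SVP//B3LYP-D3(BJ)/def2-SVP in the gas phase that comes to -25.3 kcal/mol. Then I note a reaction energy in electronic energy between the separate, relaxed molecules of the two sides at B3LYP-D3(BJ)/6-31G(d)//B3LYP-D3(BJ)/def2-SVP in the gas phase that comes to -22.5 kcal/mol. The last entry is a reaction energy in electronic energy between the separate, relaxed molecules of the two sides at ωB97M-V/def2-TZVP//B3LYP-D3(BJ)/def2-SVP in the gas phase that comes to -21.4 kcal/mol.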